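In `CC(C)(C)[C:9]1=[C:2](C(F)(F)F)[C:5](=[O:7])[C:8](=[O:6])[O:1]1>>CC(C)(C)[C:9]([C:2](C(F)(F)F)=[C:5]=[O:7])=[O:1].[C-:8]#[O+:6]`, two bonds have to break, O1-C8 and C8-C5, and no bond forms between atoms that were apart. What do you start from? The reactant, `CC(C)(C)[C:9]1=[C:2](C(F)(F)F)[C:5](=[O:7])[C:8](=[O:6])[O:1]1`, is a five-membered ring of O1, C9, C2, C5 and C8. C9 carries the tert-butyl group, C2 carries the trifluoromethyl group, and these two ring carbons share the ring's one carbon-carbon double bond. C5 and C8 are neighbours in the ring, and each bears an oxygen outside it: O7 on C5, O6 on C8.

Now go round the ring and do the bookkeeping. Once O1-C8 and C8-C5 break, only O6 stays on C8. So C8 and O6 leave as carbon monoxide, `[C-:8]#[O+:6]`, where C8-O6 is a triple bond, drawn with a formal minus on C8 and a formal plus on O6. What is left of the ring? An open chain, `CC(C)(C)[C:9](=[O:1])[C:2](=[C:5]=[O:7])C(F)(F)F`. O1 now has C9 as its only neighbour, and O1-C9 rises to a double bond. C5 has C2 and O7 as its only neighbours, and C5-C2 rises to a double bond. C2-C9 drops to a single bond. You can read the result off the drawing: C9 is a ketone carbon between the tert-butyl group and C2, and C5 is the central carbon of a ketene end, with double bonds on both sides. Does any hydrogen move? No, none of the labelled atoms carries one. One molecule goes in and two come out.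

How high is the pass between that ring and those two molecules?

Energies are electronic, at B3LYP-D3(BJ)/def2-SVP; the barrier is counted from the minimum at the reactant end of the path; each number in a solvent rests on single points at the gas-phase geometries and is set against the gas phase; 0.5 kcal/mol or less counts as about the same. The calculation gives this ring opening a barrier of 33.4 kcal/mol in the gas phase. Acetonitrile raises the barrier by 3.7 kcal/mol in the conductor-like model and raises it by 5.1 kcal/mol in SMD. Toluene raises the barrier by 2.0 kcal/mol in the conductor-like model and raises it by 3.0 kcal/mol in SMD. Of the two solvents in the conductor-like model, acetonitrile gives the higher barrier, by 1.7 kcal/mol. The charges are IAO charges. The labelled atoms are the ring atoms O1, C2, C5, C8 and C9 plus the outer oxygens O6 and O7, and the bonds that change at them are O1-C8 and C8-C5, which break, O1-C9 and C5-C2, which rise to double bonds, C2-C9, which drops to a single bond, C8-O6, which becomes a triple bond, and C5-O7, drawn double on both sides of the reaction. The labelled atoms bear about as much charge, whatever its sign, at the transition state as at the reactant end of the path. Of every 100 steps computed alike whose labelled atoms bear about as much charge, signs aside, at the transition state, acetonitrile in the conductor-like model lowers the barrier in 51, leaves it about the same in 33 and raises it in 16: this step is one of the 16 with the higher barrier; in SMD acetonitrile raises this step's barrier.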